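I read the step as drawn: `FC(F)(F)[C:3](=[N+:8]=[N-:6])/[CH:5]=[N:9]/C1OCCO1>>FC(F)(F)[c:3]1[n:8][n:6][n:9](C2OCCO2)[cH:5]1`. C3 carries the trifluoromethyl group and the diazo nitrogens, N8 next to it and N6 at the end. N6 has the formal minus charge, N8 the formal plus. C5 carries one hydrogen and stands between C3 and N9. N9 carries a five-membered ring with two oxygens, joined through the carbon between them. N9 and N6 are the atoms that must meet. N9-N6 forms, and a new ring closes. The new ring has five atoms, three of them nitrogen. C5-C3, N9-C5 and N8-N6 stand in that ring as well.

As drawn, from left to right, this step is a ring closure of an alpha-diazoimine to a 1,2,3-triazole.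

I fix the structures now. The saddle point and the minima on both sides were optimised at B3LYP-D3(BJ)/def2-SVP. Every other level I use is a single point on those structures. How high is the barrier to closing N9-N6? How much energy does the step release? How far do these numbers differ from level to level?

Unless something else is named, an energy here is an electronic energy at B3LYP-D3(BJ)/def2-SVP in the gas phase and a barrier is counted from the minimum at the reactant end of the path. For the climb to the saddle point, the calculation finds a 6.4 kcal/mol barrier at B3LYP-D3(BJ)/def2-SVP in the gas phase, in electronic energy, above the minimum at the reactant end of the path. The whole step comes with a reaction energy of -21.1 kcal/mol at B3LYP-D3(BJ)/def2-SVP in the gas phase, in electronic energy, between the minima at the two ends of the path.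

Now the other levels, one functional after another. I begin with ωB97X-D/def2-SVP, which keeps the basis set of the geometry's own level. The climb now comes out as a 7.6 kcal/mol barrier at ωB97X-D/def2-SVP//B3LYP-D3(BJ)/def2-SVP in the gas phase, in electronic energy, above the minimum at the reactant end of the path. For the whole step I have a reaction energy of -27.1 kcal/mol at ωB97X-D/def2-SVP//B3LYP-D3(BJ)/def2-SVP in the gas phase, in electronic energy, between the minima at the two ends of the path. I note the shift: in electronic energy in the gas phase, the change from B3LYP-D3(BJ)/def2-SVP to ωB97X-D/def2-SVP//B3LYP-D3(BJ)/def2-SVP raises the barrier, counted from the minimum at the reactant end of the path, by 1.2 kcal/mol.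

I stay with that name and take the other basis set, ωB97X-D/def2-TZVP. The same saddle point now carries a 9.0 kcal/mol barrier at ωB97X-D/def2-TZVP//B3LYP-D3(BJ)/def2-SVP in the gas phase, in electronic energy, above the minimum at the reactant end of the path. The step as a whole has a reaction energy of -24.2 kcal/mol at ωB97X-D/def2-TZVP//B3LYP-D3(BJ)/def2-SVP in the gas phase, in electronic energy, between the minima at the two ends of the path. Again the shift: in electronic energy in the gas phase, the change from B3LYP-D3(BJ)/def2-SVP to ωB97X-D/def2-TZVP//B3LYP-D3(BJ)/def2-SVP raises the barrier, counted from the minimum at the reactant end of the path, by 2.6 kcal/mol.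

I move on to PBE0-D3(BJ)/def2-TZVP. Here the climb is a 7.7 kcal/mol barrier at PBE0-D3(BJ)/def2-TZVP//B3LYP-D3(BJ)/def2-SVP in the gas phase, in electronic energy, above the minimum at the reactant end of the path. The whole step stands at a reaction energy of -25.0 kcal/mol at PBE0-D3(BJ)/def2-TZVP//B3LYP-D3(BJ)/def2-SVP in the gas phase, in electronic energy, between the minima at the two ends of the path. I write down the shift too: in electronic energy in the gas phase, the change from B3LYP-D3(BJ)/def2-SVP to PBE0-D3(BJ)/def2-TZVP//B3LYP-D3(BJ)/def2-SVP raises the barrier, counted from the minimum at the reactant end of the path, by 1.3 kcal/mol.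

Last of all, the saddle point has a 9.4 kcal/mol barrier at M06-2X/6-31G(d)//B3LYP-D3(BJ)/def2-SVP in the gas phase, in electronic energy, above the minimum at the reactant end of the path. The step ends with a reaction energy of -26.1 kcal/mol at M06-2X/6-31G(d)//B3LYP-D3(BJ)/def2-SVP in the gas phase, in electronic energy, between the minima at the two ends of the path. One shift remains: in electronic energy in the gas phase, the change from B3LYP-D3(BJ)/def2-SVP to M06-2X/6-31G(d)//B3LYP-D3(BJ)/def2-SVP raises the barrier, counted from the minimum at the reactant end of the path, by 3.0 kcal/mol.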